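In this drawing a dimethylsilyl group sits on a methylene carbon, and that methylene carbon sits next to a ketone whose carbon also carries an ethyl ester group: `CCOC(=O)[C:9](=[O:5])[CH2:2][SiH:7](C)C>>CCOC(=O)[C:9]([O:5][SiH:7](C)C)=[CH2:2]`. As drawn, from left to right, this step is a 1,3-shift of a silyl group from carbon to oxygen.

The reactant is one open chain. Reading from the ester end, the ethoxy oxygen is joined to the ester carbonyl carbon, and that carbon is joined directly to the ketone carbon C9. C9 carries O5 as its carbonyl oxygen and is also joined to the methylene carbon C2. C2 bears two hydrogens and the silicon atom Si7. Si7 bears two methyl groups and one hydrogen, and it has four single bonds in both drawings. Neither drawn molecule contains a ring. Both are neutral, with no formal charge on any atom, and they are isomers: nothing is added and nothing is lost. Four atoms take part in the bond changes: C2, C9, O5 and Si7. The ethyl ester group stands on C9 in both drawings, and its own bonds stay as drawn. The hydrogen on Si7 and the two hydrogens on C2 also stay where they are.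

The Si7-C2 bond breaks, and Si7-O5 forms as a new bond. C2-C9 rises to a double bond, and C9-O5 drops to a single bond. The product has a methylene end at C2, and C9 bears the ester group and O5, which now carries the dimethylsilyl group.

Barriers from the reactant at its lowest located minimum, in electronic energy, in the gas phase, on geometries optimised at B3LYP-D3(BJ)/def2-SVP. From B3LYP/def2-SVP to B3LYP-D3(BJ)/def2-SVP this step's barrier goes from 34.1 kcal/mol to 35.8 kcal/mol: by +1.7 kcal/mol. That move has a median of +1.0 kcal/mol in its class (118 steps computed alike) and runs from -0.1 kcal/mol to +1.7 kcal/mol in eight of ten: this step lies at the upper edge of that span. A next step of this class computed alike: its barrier at B3LYP/def2-SVP plus the class's median, give or take 1.1 kcal/mol, is what to expect at B3LYP-D3(BJ)/def2-SVP: it held in eight of ten or more of these steps. This step's own sum, 35.1 kcal/mol, misses its barrier at B3LYP-D3(BJ)/def2-SVP by 0.7 kcal/mol: within the allowance; taken as it is, the barrier at B3LYP/def2-SVP misses that at B3LYP-D3(BJ)/def2-SVP by 1.7 kcal/mol; this step is one of the 118 steps counted.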